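The methoxy member is drawn as `CO[c:8]1o[cH:6][cH:2][cH:5]1.O=C[CH:9]=[CH2:4]>>CO[C@:8]12O[C@H:6]([CH:2]=[CH:5]1)[C@@H:9](C=O)[CH2:4]2`, and the methylthio member as `CS[c:8]1o[cH:6][cH:2][cH:5]1.O=C[CH:9]=[CH2:4]>>CS[C@:8]12O[C@H:6]([CH:2]=[CH:5]1)[C@@H:9](C=O)[CH2:4]2`. As drawn, from left to right, either reaction is a Diels-Alder reaction.

The single change between the two structures is the group on C8: a methoxy group in the methoxy member, a methylthio group in the methylthio member. In each reaction the diene is a furan whose ring runs from C8 through the ring oxygen to C6, on to C2 and C5, and back to C8. The dienophile in both is acrolein, in which C4 is the methylene end of the carbon-carbon double bond and C9 carries the formyl group. Two bonds form, C8-C4 and C6-C9, and no bond breaks. C4-C9 drops to a single bond, as do C8-C5 and C2-C6, while C5-C2 rises to a double bond. The changed group sits directly on C8, a reacting atom and one end of the new bond C8-C4. Each product is bicyclic: a six-membered carbon ring of C8, C5, C2, C6, C9 and C4, bridged between C8 and C6 by the oxygen of the former furan. In it, C8 bears that oxygen, the methoxy or methylthio group, C5 and C4, and the formyl group stays on C9.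

Either member's barrier starts from the separated molecules; each structure is the one optimised at B3LYP-D3(BJ)/def2-SVP, whatever the level of its energy; gaps of 1.0 kcal/mol or less are left uncalled; electronic energy and the gas phase apply to every barrier here. For the methoxy member the barrier at B3LYP-D3(BJ)/def2-SVP is 13.1 kcal/mol, for the methylthio member it is 14.4 kcal/mol, a gap of 1.3 kcal/mol with the methoxy member as the lower. At ωB97M-V/def2-TZVP the calculation gives 17.6 kcal/mol for the methoxy member and 19.0 kcal/mol for the methylthio member, a gap of 1.4 kcal/mol with the methoxy member as the lower. Going from B3LYP-D3(BJ)/def2-SVP to ωB97M-V/def2-TZVP, the barrier of the methoxy member moves by +4.5 kcal/mol, that of the methylthio member by +4.6 kcal/mol; the gap between the two, counted as the methylthio member's barrier less the methoxy member's, changes from +1.3 kcal/mol to +1.4 kcal/mol, by 0.1 kcal/mol. Among 3,504 counted pairs that 3,747 reactions of the class form, by size, the median move is 6.8 kcal/mol for a barrier and 0.4 kcal/mol for a gap, and eight gaps of ten move by 0.8 kcal/mol or less; among the 2,050 pairs with a called gap at B3LYP-D3(BJ)/def2-SVP the order is the same at ωB97M-V/def2-TZVP for 1,708, the other way round for 3 and too close to call for 339; this pair is one of those counted. As for a further pair of this class, carry the gap over from B3LYP-D3(BJ)/def2-SVP to ωB97M-V/def2-TZVP unchanged and allow 0.8 kcal/mol, which covers eight cases of ten; a single barrier is another matter: its median move, 6.8 kcal/mol, is at least twice the gap's, 0.4 kcal/mol; these numbers are on the change of level alone, not on how true either level is. The gap of this pair moves by 0.1 kcal/mol, which lies within the 0.8 kcal/mol that covers eight cases of ten; and the order stands: the lower barrier is the methoxy member's at B3LYP-D3(BJ)/def2-SVP and at ωB97M-V/def2-TZVP.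

How often such an estimate holds was counted on some computed cases of the class; for further cases it may hold less often.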